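`O=[C:2]=[CH:7]F.FC(F)(F)[CH:6]=[O:9]`

C7 in `O=[C:2]=[CH:7]F` carries a fluorine and a hydrogen and is double-bonded to C2, and C2 also carries the terminal oxygen. In `[O:9]=[CH:6]C(F)(F)F`, C6 carries the trifluoromethyl group and a hydrogen and is double-bonded to O9. So the fluorine and the trifluoromethyl group each stand right on a carbon that has to make a new bond. C7-C6 forms and C2-O9 forms, while C7-C2 drops to a single bond and C6-O9 drops to a single bond. The product `O=C1O[C@@H](C(F)(F)F)[C@@H]1F` is drawn as a four-membered ring with one ring oxygen and the carbonyl kept.

What should the climb look like from these structures? The forecaster reasoned that the trifluoromethyl group should make C6 a very good electrophile and so lower the barrier. It reasoned that the fluorine on C7 should stabilise the starting ketene and raise the barrier a little, but the premise was mistaken, since fluorine in fact destabilises a ketene. The forecaster judged that building a four-membered ring from two closed-shell molecules should take real activation. The forecaster argued that trading two pi bonds for two sigma bonds should release energy, and that the four-membered ring should give part of it back. It thought the fluorine and the trifluoromethyl group on neighbouring ring carbons would add some repulsion. The forecaster concluded that the step should still be clearly downhill.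

Unless something else is named, an energy here is an electronic energy at ωB97M-V/def2-TZVP on geometries from B3LYP-D3(BJ)/def2-SVP in the gas phase, and a barrier is counted from the separated molecules. For the saddle point itself the calculation gives a barrier in electronic energy above the separated molecules at ωB97M-V/def2-TZVP//B3LYP-D3(BJ)/def2-SVP in the gas phase that comes to 11.1 kcal/mol. The blind forecast of 27.0 kcal/mol for the barrier in electronic energy above the separated molecules at ωB97M-V/def2-TZVP//B3LYP-D3(BJ)/def2-SVP in the gas phase lies 15.9 kcal/mol over the calculated value. Across the whole step the computed result is a -49.3 kcal/mol reaction energy in electronic energy between the separate, relaxed molecules of the two sides at ωB97M-V/def2-TZVP//B3LYP-D3(BJ)/def2-SVP in the gas phase. The blind forecast of -22.0 kcal/mol for the reaction energy in electronic energy between the separate, relaxed molecules of the two sides at ωB97M-V/def2-TZVP//B3LYP-D3(BJ)/def2-SVP in the gas phase lies 27.3 kcal/mol over the calculated value.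

From where is the barrier counted? The two partners also form a complex, a minimum of its own, and the same saddle point then stands at a barrier in electronic energy above the complex of the two partners at ωB97M-V/def2-TZVP//B3LYP-D3(BJ)/def2-SVP in the gas phase that comes to 14.1 kcal/mol.

What do other levels make of the same structures? With the saddle point and the minima on both sides kept as optimised at B3LYP-D3(BJ)/def2-SVP, the barrier in electronic energy above the separated molecules in the gas phase comes to 7.3 kcal/mol at B3LYP-D3(BJ)/def2-SVP, 9.3 kcal/mol at M06-2X/6-31G(d), 6.0 kcal/mol at PBE0-D3(BJ)/def2-SVP and 11.1 kcal/mol at ωB97M-V/def2-TZVP. Taking the shifts one at a time, set against B3LYP-D3(BJ)/def2-SVP, M06-2X/6-31G(d)//B3LYP-D3(BJ)/def2-SVP raises the barrier, counted from the separated molecules, by 2.0 kcal/mol, both in electronic energy in the gas phase. Likewise, set against B3LYP-D3(BJ)/def2-SVP, PBE0-D3(BJ)/def2-SVP//B3LYP-D3(BJ)/def2-SVP lowers the barrier, counted from the separated molecules, by 1.2 kcal/mol, both in electronic energy in the gas phase.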